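Groups at the reacting atoms in `CC(=O)O[c:4]1nc[cH:9][n:3][n:8]1.c1cncc([C:6]#[CH:1])c1>>CC(=O)O[c:4]1nc[cH:9][c:6](-c2cccnc2)[cH:1]1.[N:3]#[N:8]`: an acetoxy group sits on C4 and one hydrogen on C9, and on the alkyne C6 carries a pyridine ring and C1 one hydrogen. The step drawn here, read from left to right, is a Diels-Alder reaction of a triazine or pyridazine with an alkyne in which dinitrogen leaves in the same kinetic step. From the saddle point the path followed at this level leads down to the aromatic ring and dinitrogen and passes the bicyclic adduct's geometry without stopping at a minimum. The triazine `CC(=O)O[c:4]1nc[cH:9][n:3][n:8]1` is a six-membered ring of three carbons and three nitrogens. N3 and N8 are neighbours in it, with N3 bonded to C9 and N8 bonded to C4. The other ring neighbour of C4 is the third ring nitrogen, and that of C9 is the one unlabelled ring carbon. C4 and C9 stand opposite each other across the ring. The acetoxy group is joined to C4 through its single-bonded oxygen. The alkyne `[CH:1]#[C:6]c1cccnc1` has its triple bond in C1-C6, with C1 at the open end, and its pyridine ring is attached to C6 by a ring carbon two bonds away from the ring nitrogen. Two bonds form, C4-C1 and C9-C6, and two break, C4-N8 and N3-C9. N3 and N8 leave the ring as dinitrogen, `[N:3]#[N:8]`, with N8-N3 as its triple bond. The new ring in `CC(=O)O[c:4]1[cH:1][c:6](-c2cccnc2)[cH:9]cn1` is a second pyridine, which takes C1-C6 as a ring bond; in it C4 bears the acetoxy group, C9 and C1 one hydrogen each, and C6 the original pyridine ring. Barriers from the separated molecules, in electronic energy, in the gas phase, on geometries optimised at B3LYP-D3(BJ)/def2-SVP. At B3LYP/def2-SVP this step's barrier is 30.2 kcal/mol, at B3LYP-D3(BJ)/def2-SVP 20.5 kcal/mol: a move by -9.7 kcal/mol. The moves of 296 steps computed alike in its class have the median -10.0 kcal/mol; eight of ten are found in the span from -11.9 kcal/mol to -8.5 kcal/mol: this step lies inside that span. The class's median added to the barrier at B3LYP/def2-SVP estimates the barrier at B3LYP-D3(BJ)/def2-SVP for a next step computed alike, 1.9 kcal/mol being the allowance: eight of ten or more of the steps counted came within the allowance. With no median added, this step's two barriers, 30.2 kcal/mol and 20.5 kcal/mol, are 9.7 kcal/mol apart; the sum with the median, 20.2 kcal/mol, is 0.3 kcal/mol off, within the allowance. This step is one of the 296 steps counted.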